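Let us look at what sits along the chain in `CO[C:1](=[CH2:4])[CH-:9][N+:5]#[C:2]c1cccc(C(F)(F)F)c1>>CO[C:1]1=[CH:9][N:5]=[C:2](c2cccc(C(F)(F)F)c2)[CH2:4]1`. A methoxy group sits on C1, and C1 carries the methylene end C4 through a double bond. Next to C1 stands C9, a carbon with a formal negative charge. C9 is joined to N5, which has a formal positive charge and a triple bond to C2. C2 carries an aryl ring with a trifluoromethyl group in the meta position.

The step drawn here, read from left to right, is a 1,5-electrocyclisation of a C-vinyl nitrile ylide.

C2 and C4 are the two ends of this chain, so a ring closes when they meet. The product holds a five-membered ring and no formal charges. As drawn, C2-C4 forms and no bond breaks. C1-C4 drops to a single bond. C9-C1 rises to a double bond. C2-N5 goes from triple to double in the drawing, and C9-N5 is drawn single on both sides.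

That leaves us some open questions, and we need one convention for them: the charges are IAO charges and the bond orders are of Wiberg's kind, in the IAO basis, at B3LYP-D3(BJ)/def2-SVP. How far has the new bond come at the saddle point? How much has changed along the rest of the chain? Does either closing carbon take up charge on the way?

We begin with the distance: the optimised saddle point has C2-C4 measuring 2.44 Å at the transition state, to set beside C2-C4 measuring 1.51 Å at the product end of the path. In bond order we find C2-C4 with a bond order of 0.30 at the transition state. Put on a scale, C2-C4 stands at 25% of its change in bond order.

Along the chain, the calculation has C1-C4 with a bond order of 1.49 and C9-C1 with a bond order of 1.24. The nitrogen's two bonds appear as C2-N5 with a bond order of 1.84 and C9-N5 with a bond order of 1.43.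

Now the closing carbons, each beside its own starting value. We have -0.05 e on C2 at the reactant end of the path and 0.03 e on C2 at the transition state. At the methylene end we have -0.42 e on C4 at the reactant end of the path and -0.41 e on C4 at the transition state.

Where does all this place the saddle point on the path? The saddle point is early, and the path has a single stage.

Now we can turn to energies, and energies are given in free energy (harmonic, 1 atm) at ωB97M-V/def2-TZVP//B3LYP-D3(BJ)/def2-SVP in the gas phase and a barrier is counted from the minimum at the reactant end of the path, unless something else is named. How high is the climb? We arrive at a barrier that comes to 12.5 kcal/mol in free energy (harmonic, 1 atm) above the minimum at the reactant end of the path at ωB97M-V/def2-TZVP//B3LYP-D3(BJ)/def2-SVP in the gas phase.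

And with a continuum medium around the molecule? At B3LYP-D3(BJ)/def2-SVP, in electronic energy, the SMD (solvation model based on density) continuum model of acetonitrile in place of the gas phase moves the barrier, counted from the minimum at the reactant end of the path, by 0.1 kcal/mol: the two values count as about the same.

Where does the step end? The calculation places it at a reaction energy that comes to -42.9 kcal/mol in free energy (harmonic, 1 atm) between the minima at the two ends of the path at ωB97M-V/def2-TZVP//B3LYP-D3(BJ)/def2-SVP in the gas phase.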